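Look at the groups on and next to the reacting atoms in this step: `Cc1ccc[n:4]c1.Clc1ccc([C:7](=[O:8])[O:1][OH:2])cc1>>Cc1ccc[n+:4]([O-:2])c1.Clc1ccc([C:7]([OH:8])=[O:1])cc1`. The step drawn here, read from left to right, is an oxidation of a pyridine at nitrogen to its N-oxide by a peracid. What sits at N4? It is the nitrogen of a pyridine ring, and a methyl group stands on a ring carbon one atom removed from it. And in the partner? The peracid has C7 carrying O8 through a double bond and O1 through a single bond, and from O1 a chain runs on to O2 and ends in H2. What else hangs on C7? A benzene ring, with a chlorine on the ring carbon opposite the one that bears C7.

Now you turn to the right side, where two molecules stand again. One is the pyridine ring with O2 bound to N4, and the drawing puts a formal plus charge on N4 and a formal minus charge on O2. Neither product has a net charge, as drawn. The other is a carboxylic acid: O1 is its doubly bonded oxygen, and O8 carries the former H2.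

Which bonds are new? N4-O2 forms, and H2-O8 forms. Which are gone? O2-H2 breaks, and O2-O1 breaks. What happens between C7 and its two oxygens? O1-C7 rises to a double bond, and C7-O8 drops to a single bond.

The class is one in which two molecules become two others; the two reaction energies told here are taken between the separate, relaxed molecules of the two sides, as the product side's energy less the reactant side's; a single level serves throughout, B3LYP-D3(BJ)/def2-SVP in the gas phase, for geometries and harmonic frequencies too; free energies are for ideal gases at 298.15 K, each species at 1 atm. In electronic energy the reaction energy is -27.1 kcal/mol, in free energy -26.1 kcal/mol: this step's correction comes to +1.0 kcal/mol. By itself the entropy term is +0.4 kcal/mol: no molecule is gained or lost, so little free motion is traded for vibration or back; the rest of the correction, +0.6 kcal/mol, is zero-point energy and thermal enthalpy. Taking every class together, over 2,071 computed steps in which two molecules become two others, none larger than 23 non-hydrogen atoms, the corrections centre on a median of +1.9 kcal/mol, with four in five between +0.1 kcal/mol and +3.7 kcal/mol; where no class is known, add 1.9 kcal/mol to the electronic reaction energy and keep a margin of 1.8 kcal/mol. A step run backwards has the opposite correction, though, so that estimate holds only for steps like those counted. For the 58 steps counted in this class alone the correction has a median of +1.0 kcal/mol and spans +0.8 kcal/mol to +1.7 kcal/mol in four cases of five; this step's own correction lies inside that range. For a further step of the class: add 1.0 kcal/mol to its electronic reaction energy to obtain the one in free energy; margin 0.7 kcal/mol, as far as that range reaches from the median; it is the correction's spread that the margin measures: how accurate the reaction energy is at this level is another matter. On this step, by the count of molecules alone, -27.1 kcal/mol plus 1.9 kcal/mol gives -25.2 kcal/mol, 0.9 kcal/mol from the computed -26.1 kcal/mol: inside the count's margin of 1.8 kcal/mol. The class's rule on this step: -27.1 kcal/mol plus 1.0 kcal/mol gives -26.1 kcal/mol, which is the computed value to the tenth; here the class's rule comes nearer.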